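What can be read off before any energy is known? Start with the pentafluorophenyl member as drawn: `Fc1c(F)c(F)c([C:1]#[N+:4][CH2-:7])c(F)c1F.CCN(C)[C:6]#[N:5]>>CCN(C)[C:6]1=[N:5][CH2:7][N:4]=[C:1]1c1c(F)c(F)c(F)c(F)c1F`. Its left-hand molecule, `Fc1c(F)c(F)c([C:1]#[N+:4][CH2-:7])c(F)c1F`, has the pentafluorophenyl group on C1. C1 is triply bonded to N4, which carries the positive charge, and N4 is joined to C7, a methylene end with the negative charge. The other molecule, `CCN(C)[C:6]#[N:5]`, is the same in all five members: C6 is triply bonded to N5 and also carries a nitrogen with an ethyl and a methyl group.

Which bonds must change? Two bonds form, C1-C6 and C7-N5, and none is drawn as breaking. C6-N5 and C1-N4 are each drawn triple on the left and double on the right. The product has a five-membered ring. That ring runs through C1, C6, N5, C7 and N4.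

What differs from member to member? Only the group on C1. It sits directly on a reacting atom, and N4 stands between it and C7. Two members carry a benzene ring there, attached through a ring carbon: pentafluorophenyl, with fluorine on all five remaining ring positions, and 4-bromophenyl, `[CH2-:7][N+:4]#[C:1]c1ccc(Br)cc1`, with one bromine opposite the attachment. Three members carry a saturated carbon on C1: propyl, `[CH2-:7][N+:4]#[C:1]CCC`; methoxymethyl, `[CH2-:7][N+:4]#[C:1]COC`, whose oxygen stands one carbon away from C1; and cyclopropyl, `[CH2-][N+]#CC1CC1`. The cyclopropyl group is a ring of three carbons.

A drawing says which bonds must form. It leaves the height of the way there open. So what has to be known is how high the barrier stands in each member, and whether members grouped alike stand together. A number needs its terms: unless something else is named, barriers are counted from the separated molecules and given in electronic energy, in the gas phase, at ωB97M-V/def2-TZVP//B3LYP-D3(BJ)/def2-SVP.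

Begin with the two benzene rings: the barrier in electronic energy above the separated molecules at ωB97M-V/def2-TZVP//B3LYP-D3(BJ)/def2-SVP in the gas phase for the pentafluorophenyl member, 7.1 kcal/mol, and that for the 4-bromophenyl member, 7.9 kcal/mol, are about the same. Among the saturated groups, the barrier in electronic energy above the separated molecules at ωB97M-V/def2-TZVP//B3LYP-D3(BJ)/def2-SVP in the gas phase for the propyl member, 7.1 kcal/mol, is lower than that for the methoxymethyl member, 8.3 kcal/mol. That leaves cyclopropyl, where the calculation arrives at a barrier for the cyclopropyl member of 8.2 kcal/mol in electronic energy above the separated molecules at ωB97M-V/def2-TZVP//B3LYP-D3(BJ)/def2-SVP in the gas phase. How wide is the whole spread? The five members show a range of 1.2 kcal/mol between the lowest and the highest value of the barrier in electronic energy above the separated molecules at ωB97M-V/def2-TZVP//B3LYP-D3(BJ)/def2-SVP in the gas phase in the series. Beside it stands a range of 1.2 kcal/mol between the lowest and the highest value of the barrier in electronic energy above the separated molecules at B3LYP-D3(BJ)/def2-SVP in the gas phase in the series.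

Does anything else change from member to member along with the barrier? A careful reader takes one quantity at a time, and the energy of the whole step comes first. With a benzene ring on C1 the computed result is a reaction energy of -71.4 kcal/mol in electronic energy between the separate, relaxed molecules of the two sides at ωB97M-V/def2-TZVP//B3LYP-D3(BJ)/def2-SVP in the gas phase for the pentafluorophenyl member, and next to it stands a reaction energy of -71.4 kcal/mol in electronic energy between the separate, relaxed molecules of the two sides at ωB97M-V/def2-TZVP//B3LYP-D3(BJ)/def2-SVP in the gas phase for the 4-bromophenyl member. With a saturated carbon on C1 there is a reaction energy of -72.4 kcal/mol in electronic energy between the separate, relaxed molecules of the two sides at ωB97M-V/def2-TZVP//B3LYP-D3(BJ)/def2-SVP in the gas phase for the propyl member. Beside that stands a reaction energy of -71.7 kcal/mol in electronic energy between the separate, relaxed molecules of the two sides at ωB97M-V/def2-TZVP//B3LYP-D3(BJ)/def2-SVP in the gas phase for the methoxymethyl member. The remaining entry is a reaction energy of -70.9 kcal/mol in electronic energy between the separate, relaxed molecules of the two sides at ωB97M-V/def2-TZVP//B3LYP-D3(BJ)/def2-SVP in the gas phase for the cyclopropyl member.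

The energy of the whole step says nothing yet about the structure at the saddle point, and that structure needs a measure of its own: by bond order is meant the Wiberg bond order in the IAO basis, at B3LYP-D3(BJ)/def2-SVP. Where on the path does the saddle point lie? In the calculation, the transition state is early in all five members.

How far has each new bond come there? C1-C6 forms at the atom that bears the varied group. The members line up in rising order of the share of its change in bond order that C1-C6 has made at the transition state: the pentafluorophenyl member, 22%, and the cyclopropyl member, 23%, and the methoxymethyl member, 23%, and the propyl member, 23%, about the same; the 4-bromophenyl member, 29%.

And the new bond beyond N4? Here the members have to be taken one by one: C7-N5 stands at 22% of its change in bond order at the transition state of the pentafluorophenyl member, C7-N5 stands at 20% of its change in bond order at the transition state of the propyl member, and C7-N5 stands at 21% of its change in bond order at the transition state of the cyclopropyl member. The other two complete the set: C7-N5 stands at 21% of its change in bond order at the transition state of the methoxymethyl member, and C7-N5 stands at 18% of its change in bond order at the transition state of the 4-bromophenyl member.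

What do the two bonds come to as a pair, in one member from each end of this list of names? For the 4-bromophenyl group, the two forming bonds have made 24% of their change in bond order on average. For the pentafluorophenyl group, the two forming bonds have made 22% of their change in bond order on average at the transition state of the pentafluorophenyl member.

Which of the two new bonds has come further in the pentafluorophenyl, propyl, cyclopropyl and methoxymethyl members? The computed structures give this: C7-N5 and C1-C6 are about equally far along at the transition state of the pentafluorophenyl member, and C1-C6 and C7-N5 are about equally far along at the transition state of the propyl member. Likewise, C1-C6 and C7-N5 are about equally far along at the transition state of the cyclopropyl member, and at the transition state of the methoxymethyl member, C1-C6 and C7-N5 are about equally far along.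

One quantity remains. How evenly do the two bonds change across all five members? In rising order of the synchronicity at the transition state: the 4-bromophenyl member, 0.77; the propyl member, 0.94, and the methoxymethyl member, 0.96, and the cyclopropyl member, 0.97, and the pentafluorophenyl member, 0.99, about the same.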